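`N#C[C:9]([CH:5]=[CH2:4])=[CH2:3].c1csc([CH:1]=[O:6])c1`

Two new bonds have to be made, and the labels allow two pairings. On the para paths C4-C1 forms and C3-O6 forms; on the meta paths C3-C1 forms and C4-O6 forms. On all four paths C1-O6 drops to a single bond, C4-C5 and C9-C3 drop to single bonds, and C5-C9 rises to a double bond.

These atoms belong to the diene `N#C[C:9]([CH:5]=[CH2:4])=[CH2:3]`, with the cyano group on C9, and the aldehyde `c1csc([CH:1]=[O:6])c1`, with the thiophene ring on C1. Either pairing closes a six-membered ring that holds O6, and the new double bond stands between C9 and C5. The difference lies in the neighbour of O6: in the para product O6 is bonded to C3, the methylene carbon on C9, and in the meta product O6 is bonded to C4, the methylene carbon on C5. Each pairing then goes by two names, endo and exo. Their drawn products are mirror images within each pairing: `N#CC1=CC[C@@H](c2cccs2)OC1` for endo para, `N#CC1=CC[C@H](c2cccs2)OC1` for exo para, `N#CC1=CCO[C@H](c2cccs2)C1` for exo meta and `N#CC1=CCO[C@@H](c2cccs2)C1` for endo meta. The configuration drawn at C1 is arbitrary, since each path gives both enantiomers.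

A sceptic wants three things settled before saying anything about these four. How high is each barrier? Do the choice of pairing and the choice between endo and exo show up in those heights? And do the two new bonds come on evenly at each transition state, or does one run ahead?

Before any height is quoted, the convention: what follows is electronic energy at ωB97M-V/def2-TZVP on geometries from B3LYP-D3(BJ)/def2-SVP in the gas phase wherever nothing else is named, with each barrier counted from the separated molecules. Likewise for progress along a bond: the bond orders are of Wiberg's kind, in the IAO basis, at B3LYP-D3(BJ)/def2-SVP.

Take the endo para path, where the reacting atoms form a ring of six atoms at the transition state, as on the three others. How far have the new bonds come there? C4-C1 stands at 32% of its change in bond order at the transition state of the endo para path, and C3-O6 stands at 55% of its change in bond order. This path has a barrier of 25.2 kcal/mol in electronic energy above the separated molecules at ωB97M-V/def2-TZVP//B3LYP-D3(BJ)/def2-SVP in the gas phase on the endo para path.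

What of the exo para path, with the same two bonds forming? C4-C1 stands at 30% of its change in bond order at the transition state of the exo para path, and C3-O6 stands at 55% of its change in bond order. The exo para path has a barrier of 27.6 kcal/mol in electronic energy above the separated molecules at ωB97M-V/def2-TZVP//B3LYP-D3(BJ)/def2-SVP in the gas phase on the exo para path.

Now the meta pairing, where the new bonds carry other labels, starting from exo. C3-C1 stands at 42% of its change in bond order at the transition state of the exo meta path, and C4-O6 stands at 45% of its change in bond order. For this path the calculation gives a barrier of 28.6 kcal/mol in electronic energy above the separated molecules at ωB97M-V/def2-TZVP//B3LYP-D3(BJ)/def2-SVP in the gas phase on the exo meta path. On the endo meta path, C3-C1 stands at 43% of its change in bond order at the transition state of the endo meta path, and C4-O6 stands at 46% of its change in bond order. That path shows a barrier of 26.9 kcal/mol in electronic energy above the separated molecules at ωB97M-V/def2-TZVP//B3LYP-D3(BJ)/def2-SVP in the gas phase on the endo meta path.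

All four heights now stand. What separates the two endo paths? The endo para path is favoured over the endo meta path, of the paths computed. How wide is that gap? Going from the endo para path to the endo meta path raises the barrier in electronic energy above the separated molecules at ωB97M-V/def2-TZVP//B3LYP-D3(BJ)/def2-SVP in the gas phase by 1.7 kcal/mol, from 25.2 kcal/mol to 26.9 kcal/mol. Over all four, the series spans a range of 3.4 kcal/mol between the lowest and the highest value of the barrier in electronic energy above the separated molecules at ωB97M-V/def2-TZVP//B3LYP-D3(BJ)/def2-SVP in the gas phase in the series. Within the para pairing, the barrier in electronic energy above the separated molecules at ωB97M-V/def2-TZVP//B3LYP-D3(BJ)/def2-SVP in the gas phase on the endo para path, 25.2 kcal/mol, is lower than that on the exo para path, 27.6 kcal/mol. Within the meta pairing, the barrier in electronic energy above the separated molecules at ωB97M-V/def2-TZVP//B3LYP-D3(BJ)/def2-SVP in the gas phase on the exo meta path, 28.6 kcal/mol, is higher than that on the endo meta path, 26.9 kcal/mol. Across the pairings, the barrier in electronic energy above the separated molecules at ωB97M-V/def2-TZVP//B3LYP-D3(BJ)/def2-SVP in the gas phase on the exo para path, 27.6 kcal/mol, and that on the endo meta path, 26.9 kcal/mol, are about the same.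

What about the two sides of each reaction? In rising order of the reaction energy in electronic energy between the separate, relaxed molecules of the two sides at ωB97M-V/def2-TZVP//B3LYP-D3(BJ)/def2-SVP in the gas phase: the exo meta path, -24.3 kcal/mol, and the endo meta path, -23.7 kcal/mol, and the endo para path, -23.5 kcal/mol, and the exo para path, -23.5 kcal/mol, about the same. The two meta paths give the same racemic product, so the gap between their values can only come from the conformers computed.

That leaves the evenness of the two new bonds. In rising order of the synchronicity at the transition state: the exo para path, 0.71, and the endo para path, 0.73, about the same; the endo meta path, 0.96, and the exo meta path, 0.97, about the same. Which new bond has come further on each para path? C3-O6 is further along than C4-C1 at the transition state of the endo para path, and C3-O6 is further along than C4-C1 at the transition state of the exo para path. And on the meta paths? C4-O6 and C3-C1 are about equally far along at the transition state of the endo meta path, and C4-O6 and C3-C1 are about equally far along at the transition state of the exo meta path. One question remains, where along the path these saddle points stand: the transition state is central in all four paths.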